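`CC(C)[N:5]=[N+:4]=[N-:7].CC[C:9](C)=[CH2:1]`

Study notes, azide plus alkene. Start with the azide chain: N5 carries an isopropyl group and is joined to the central N4, which carries the formal positive charge, and the terminal N7 carries the formal negative charge with nothing else on it. On the alkene, C9 carries a methyl group and an ethyl group, and C1 is a methylene end with two hydrogens. The reaction as drawn: `CC(C)[N:5]=[N+:4]=[N-:7].CC[C:9](C)=[CH2:1]>>CC[C@@:9]1(C)[N:5](C(C)C)[N:4]=[N:7][CH2:1]1`

The step drawn here, read from left to right, is a 1,3-dipolar cycloaddition of an azide to an alkene.

Compare the two sides. N5-C9 forms and N7-C1 forms, so two new bonds join the two molecules, and nothing is drawn as breaking. The substituted nitrogen goes to the carbon with both alkyl groups, and the terminal nitrogen goes to the methylene end. C9-C1 drops to a single bond, and N5-N4 drops to a single bond. The product is a neutral five-membered ring of three nitrogens and two carbons. In it, N4 and N7 share the one double bond, C9 holds the methyl group, the ethyl group, N5 and C1, and N5 keeps its isopropyl group.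

Conventions, for later reading: energies are given in electronic energy at B3LYP-D3(BJ)/def2-SVP in the gas phase and a barrier is counted from the complex of the two partners, unless something else is named. Also, the bond orders are of Wiberg's kind, in the IAO basis.

Two things to watch at each point of the path: the distance and bond order for N5 with C9, and the same for N7 with C1. At 23% of the stretch of the path in which the bonds change, the electronic energy at B3LYP-D3(BJ)/def2-SVP in the gas phase is 16.1 kcal/mol above the complex of the two partners, with N5-C9 at 2.36 Å (bond order 0.13), N7-C1 at 2.38 Å (0.15).

Where does the transition state lie? The transition state lies at 44% of the stretch of the path in which the bonds change.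

How high is the saddle point? The calculation gives a barrier of 19.4 kcal/mol in electronic energy above the complex of the two partners at B3LYP-D3(BJ)/def2-SVP in the gas phase. Beside it stands a barrier of 24.6 kcal/mol in electronic energy above the complex of the two partners at ωB97M-V/def2-TZVP//B3LYP-D3(BJ)/def2-SVP in the gas phase.

Is the transition state early or late when judged by bond order? The two forming bonds have made 34% of their change in bond order at the transition state, on average: by that measure (under 40% early, over 60% late) it is early; where it lies on the way, in per cent of the stretch, is another measure.

The path has a single stage.

Beyond the saddle point, look again at N5 with C9 and N7 with C1. At 75% of the stretch of the path in which the bonds change, the electronic energy at B3LYP-D3(BJ)/def2-SVP in the gas phase is 7.5 kcal/mol above the complex of the two partners, with N5-C9 at 1.91 Å (bond order 0.64), N7-C1 at 1.72 Å (0.81). From the point at 75% of that stretch the energy has 28.8 kcal/mol yet to fall to the minimum at the product end of the path. The step comes out with a -21.3 kcal/mol reaction energy in electronic energy between the minima at the two ends of the path at B3LYP-D3(BJ)/def2-SVP in the gas phase.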